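We begin with the ring of five atoms in which the bonds change at the saddle point, and we put the whole step on the board: `Br[C:7]#[N+:9][O-:3].CC(=O)OC[C:2]1=[CH:6]CCC1>>CC(=O)OC[C@:2]12CCC[C@H:6]1[O:3][N:9]=[C:7]2Br`. Going round that ring we meet C7, N9, O3, C6 and C2. As drawn, from left to right, this step is a 1,3-dipolar cycloaddition of a nitrile oxide to an alkene.

Let us read the two molecules. C7 carries the bromine and is bonded to N9; N9 carries a formal positive charge, and O3 carries a formal negative one. On the other side, C2 and C6 are joined by the double bond of a carbocycle of five atoms. C2 also bears a methylene with the ester group, and C6 bears one hydrogen. Two bonds form, C7-C2 and O3-C6; C2-C6 drops to a single bond, and C7-N9 drops from a triple to a double bond. In the drawn product C2 is bonded to four carbon atoms: C7, C6, a ring methylene and the methylene of the side chain.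

The calculation locates the saddle point and the minima on both sides at B3LYP-D3(BJ)/def2-SVP, and those structures stay as they are from here on; each of the other levels is a single point on them. The questions on our board are plain ones. How high is this saddle point at each level? How far apart do the levels put it? And what energy lies between the two sides of the drawing at each level?

We need a convention before we write any energy: unless something else is named, barriers are counted from the separated molecules and given in electronic energy, in the gas phase, at B3LYP-D3(BJ)/def2-SVP. On that footing the step has a barrier that comes to 2.8 kcal/mol in electronic energy above the separated molecules at B3LYP-D3(BJ)/def2-SVP in the gas phase. Keeping the same structures, we turn to the next entries. The first of them is a barrier that comes to 11.9 kcal/mol in electronic energy above the separated molecules at B3LYP/6-31G(d)//B3LYP-D3(BJ)/def2-SVP in the gas phase. Beside it we write a barrier that comes to 0.8 kcal/mol in electronic energy above the separated molecules at B3LYP-D3(BJ)/6-31G(d)//B3LYP-D3(BJ)/def2-SVP in the gas phase, and also a barrier that comes to 10.5 kcal/mol in electronic energy above the complex of the two partners at B3LYP-D3(BJ)/6-31G(d)//B3LYP-D3(BJ)/def2-SVP in the gas phase. Keep basis-set superposition in mind: with a double-zeta basis, partners that sit close use each other's basis functions, so the complex and the saddle point both come out a few kcal/mol too low relative to the separated molecules. The closing entry in this column is a barrier that comes to 4.1 kcal/mol in electronic energy above the separated molecules at PBE0-D3(BJ)/def2-SVP//B3LYP-D3(BJ)/def2-SVP in the gas phase.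

Now the energy between the two sides of the drawing. Our opening entry is a -56.1 kcal/mol reaction energy in electronic energy between the separate, relaxed molecules of the two sides at B3LYP-D3(BJ)/def2-SVP in the gas phase. Next to it stands a -51.1 kcal/mol reaction energy in electronic energy between the separate, relaxed molecules of the two sides at B3LYP/6-31G(d)//B3LYP-D3(BJ)/def2-SVP in the gas phase. The following line carries a -61.0 kcal/mol reaction energy in electronic energy between the separate, relaxed molecules of the two sides at B3LYP-D3(BJ)/6-31G(d)//B3LYP-D3(BJ)/def2-SVP in the gas phase. The list closes with a -62.1 kcal/mol reaction energy in electronic energy between the separate, relaxed molecules of the two sides at PBE0-D3(BJ)/def2-SVP//B3LYP-D3(BJ)/def2-SVP in the gas phase.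

We now hold each barrier against the one from the geometry's own level, taking the levels in the same order. Going from B3LYP-D3(BJ)/def2-SVP to B3LYP/6-31G(d)//B3LYP-D3(BJ)/def2-SVP, in electronic energy in the gas phase, raises the barrier, counted from the separated molecules, by 9.1 kcal/mol. On the next line, going from B3LYP-D3(BJ)/def2-SVP to B3LYP-D3(BJ)/6-31G(d)//B3LYP-D3(BJ)/def2-SVP, in electronic energy in the gas phase, lowers the barrier, counted from the separated molecules, by 2.0 kcal/mol. And on the closing line of the board, going from B3LYP-D3(BJ)/def2-SVP to PBE0-D3(BJ)/def2-SVP//B3LYP-D3(BJ)/def2-SVP, in electronic energy in the gas phase, raises the barrier, counted from the separated molecules, by 1.3 kcal/mol.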